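The drawn reaction is `c1cc(NC([C@@](CC(C)(C)c2ccccc2)(O)Cc2cc(cc([c:8]2)OC[CH:1]=[CH2:4])O)=O)cc2c1C(=O)OC2>>C1OC(c2c1cc(cc2)NC([C@@](CC(C)(C)c1ccccc1)(O)Cc1cc(O)cc2OC[C@@H:1]([c:8]21)[CH2:4])=O)=O`. C8 is a ring carbon with an open valence, and it sits between the ring carbon that bears the allyl ether oxygen and the ring carbon that bears the side chain. C1 is the inner alkene carbon, joined through a methylene group to that ether oxygen. C4 is the terminal alkene carbon. As drawn, the step is a closure of a five-membered ring by an aryl radical onto an allyl group. C1-C8 forms and C4-C1 falls to a single bond, and in the product the open valence is drawn on C4.

From the structures the forecaster reasoned that an aryl radical is a very reactive species. It argued that trading the alkene pi bond for a strong carbon-carbon sigma bond should release a great deal of energy, so the transition state should be early, with a long forming bond. The forecaster thought the tether would hold C1 near the radical orbital at C8. It reasoned that the oxygen's short bonds and the bare alkene would keep the cost of reaching the attack angle low. Freezing the allyl rotors was expected to add a further cost in free energy. The forecaster also expected the ring tether to make the forming bond slightly shorter than in an intermolecular addition.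

The computation returns C1-C8 of length 2.37 Å in the transition state, set against C1-C8 at 1.53 Å at the path's end. The blind guess of 2.28 Å for C1-C8 at the saddle point is 0.09 Å shorter than the calculated value. The alkene bond comes out as C4-C1 at 1.32 Å at the reactant end of the path, C4-C1 at 1.34 Å at the saddle point and C4-C1 at 1.48 Å at the path's end.

How high does the barrier lie? On energies, the scale is gas-phase free energy (low modes treated after Grimme, at 298 K and 1 atm), from the reactant-side minimum. OrbMol v2 (a neural network potential) yielded structures and energies. This step has a 1.7 kcal/mol barrier. The blind forecast of 6.5 kcal/mol for the barrier lies 4.8 kcal/mol over the calculated value. For the whole step, the calculation shows a -34.1 kcal/mol reaction energy, between the minima at either end. The path was traced from one initial conformer. The potential was fitted to ωB97M-V/def2-TZVPD.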